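What happens, bond by bond, in this step: `Fc1ccccc1[C:2]#[N+:9][S-:4].c1cc([C:3]#[CH:5])co1>>Fc1ccccc1-[c:2]1[n:9][s:4][c:3](-c2ccoc2)[cH:5]1`?

Start with the groups around the reacting atoms. A fluorophenyl ring sits on C2, with its fluorine on the ring carbon next to the point of attachment. C2 is triply bonded to N9, and N9 carries S4, with a formal positive charge on N9 and a formal negative charge on S4. In the other molecule a furan ring sits on C3, and C3 is triply bonded to C5, which carries a hydrogen. Partner A is `Fc1ccccc1[C:2]#[N+:9][S-:4]`, which bears C2, S4 and N9, and partner B is `[CH:5]#[C:3]c1ccoc1`, which bears C3 and C5.

Now compare the two sides of the arrow. Two bonds form, C2-C5 and S4-C3, and they close a ring that also holds N9. The step drawn here, read from left to right, is a 1,3-dipolar cycloaddition of a nitrile sulfide to an alkyne.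

What can be said before any calculation? The forecaster reasoned that the fluorophenyl group would make C2 somewhat more electrophilic. That should strengthen the C2-C5 interaction and should put C2-C5 further along than S4-C3 at the transition state. The forecaster expected C2-C5 to be well on its way to its final length, while S4-C3 should stay longer because a bond to sulfur would be long. The forecaster reasoned that nitrile sulfides were reactive dipoles with small frontier gaps. It judged the barrier from the complex of the two partners on that reactivity.

Let us go to the transition state and ask how far apart the reacting atoms are. The calculation finds C2-C5 at 2.25 Å and S4-C3 at 2.85 Å at the transition state. On the carbon-carbon contact, the forecast of 2.20 Å for C2-C5 is 0.05 Å shorter than the calculated value and counts as a hit. The forecast of 2.55 Å for S4-C3 is 0.30 Å shorter than the calculated value. For comparison, the closed ring has a C2-C5 distance of 1.44 Å at the product end of the path and an S4-C3 distance of 1.74 Å.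

Distances are one measure of progress, and electrons shared are another. By bond order is meant the Wiberg bond order in the IAO basis, by charge the IAO charge, at B3LYP-D3(BJ)/def2-SVP. The optimised structure has a bond order of 0.25 for C2-C5 at the transition state and a bond order of 0.19 for S4-C3. C2-C5 has made 20% of its change in bond order, and S4-C3 has made 17% of its change in bond order. The blind forecast that C2-C5 would be further along than S4-C3 at the transition state stays open: the calculation does not settle it. The two forming bonds have made 18% of their change in bond order on average at the transition state. Placing this point on the path, the transition state is early. The path has a single stage.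

Only now can we ask about energy. What follows is free energy (harmonic, 1 M) at ωB97M-V/def2-TZVP on geometries from B3LYP-D3(BJ)/def2-SVP in the gas phase wherever nothing else is named, with each barrier counted from the complex of the two partners. The climb to the transition state is a barrier in free energy (harmonic, 1 M) above the complex of the two partners at ωB97M-V/def2-TZVP//B3LYP-D3(BJ)/def2-SVP in the gas phase that comes to 19.4 kcal/mol. The blind forecast of 16.0 kcal/mol for the barrier in free energy (harmonic, 1 M) above the complex of the two partners at ωB97M-V/def2-TZVP//B3LYP-D3(BJ)/def2-SVP in the gas phase lies 3.4 kcal/mol under the calculated value.

What does it cost to bend each partner into its transition-state shape? The electronic distortion energy of partner B at B3LYP-D3(BJ)/def2-SVP in the gas phase, 8.3 kcal/mol, is smaller than that of partner A, 12.8 kcal/mol. Set against those costs is the attraction between the bent partners: the 12.8 kcal/mol of electronic energy to distort partner A, the 8.3 kcal/mol of electronic energy to distort partner B and the electronic interaction energy of -13.4 kcal/mol between them add up to the barrier of 7.7 kcal/mol in electronic energy above the separated molecules at B3LYP-D3(BJ)/def2-SVP in the gas phase.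

And where does the step end? Past the transition state comes a reaction energy of -72.3 kcal/mol in free energy (harmonic, 1 M) between the minima at the two ends of the path at ωB97M-V/def2-TZVP//B3LYP-D3(BJ)/def2-SVP in the gas phase.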